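`C[Si](C)(C)C[C:8](=[CH2:5])[CH2:9][O:6][C:2]#[N:3]`

Two methylene carbons flank C8 in the reactant: C5 is the double-bonded end, and C9 is singly bonded and carries O6. O6 links C9 to the cyano group, in which C2 is triple-bonded to N3. C8 also bears a trimethylsilylmethyl group, which places the silicon two bonds from C8. The step as drawn is `C[Si](C)(C)C[C:8](=[CH2:5])[CH2:9][O:6][C:2]#[N:3]>>C[Si](C)(C)C[C:8]([CH2:5][N:3]=[C:2]=[O:6])=[CH2:9]`.

As drawn, from left to right, this step is a [3,3]-sigmatropic rearrangement of an allylic cyanate or thiocyanate to an isocyanate or isothiocyanate.

The drawing fixes the bookkeeping: N3-C5 forms and O6-C9 breaks. C8-C5 drops to a single bond, and C9-C8 rises to a double bond. C2-O6 rises to a double bond, and N3-C2 drops to a double bond. At the transition state, the reacting atoms N3, C2, O6, C9, C8 and C5 form a ring of six atoms. The trimethylsilylmethyl group stays on C8 throughout.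

One saddle point, however, can be quoted with several barriers. How high is it above the reactant? How far does that height move when the same structures are evaluated at other levels? And where does the step end?

Energies are given in electronic energy at ωB97M-V/def2-TZVP//B3LYP-D3(BJ)/def2-SVP in the gas phase, unless something else is named, and a barrier is counted from the reactant at its lowest located minimum. On this footing, the step faces a 20.0 kcal/mol barrier at ωB97M-V/def2-TZVP//B3LYP-D3(BJ)/def2-SVP in the gas phase, in electronic energy, above the reactant at its lowest located minimum.

Now the level is varied while the structures stay untouched, and one set of structures, the saddle point and the minima on both sides as optimised at B3LYP-D3(BJ)/def2-SVP, gives a barrier in electronic energy above the reactant at its lowest located minimum in the gas phase of 14.9 kcal/mol at B3LYP-D3(BJ)/def2-SVP, 15.8 kcal/mol at B3LYP/6-31G(d), 22.6 kcal/mol at M06-2X/def2-TZVP, 16.6 kcal/mol at PBE0-D3(BJ)/def2-TZVP and 20.0 kcal/mol at ωB97M-V/def2-TZVP. Each of these values can also be read against the energy from the level that produced the geometries. Taking the shifts in turn, set against B3LYP-D3(BJ)/def2-SVP, B3LYP/6-31G(d)//B3LYP-D3(BJ)/def2-SVP moves the barrier, counted from the reactant at its lowest located minimum, by 0.9 kcal/mol, which counts as about the same, both in electronic energy in the gas phase. Likewise, set against B3LYP-D3(BJ)/def2-SVP, PBE0-D3(BJ)/def2-TZVP//B3LYP-D3(BJ)/def2-SVP raises the barrier, counted from the reactant at its lowest located minimum, by 1.7 kcal/mol, both in electronic energy in the gas phase. Beside these, set against B3LYP-D3(BJ)/def2-SVP, M06-2X/def2-TZVP//B3LYP-D3(BJ)/def2-SVP raises the barrier, counted from the reactant at its lowest located minimum, by 7.7 kcal/mol, both in electronic energy in the gas phase.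

The path ends at `[CH2:9]=[C:8]([CH2:5][N:3]=[C:2]=[O:6])C[Si](C)(C)C`. There, C5 carries N3, C2 sits between N3 and a terminal O6, and C9 is the methylene end of the new double bond. The step shows a -25.6 kcal/mol reaction energy at ωB97M-V/def2-TZVP//B3LYP-D3(BJ)/def2-SVP in the gas phase, in electronic energy, between the minima at the two ends of the path. It also shows a -29.5 kcal/mol reaction energy at B3LYP-D3(BJ)/def2-SVP in the gas phase, in electronic energy, between the minima at the two ends of the path.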